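How high is the barrier in `Cl[C:4]#[N+:1][N-:6]c1ccccc1.CC[C:7]#[CH:5]>>CC[c:7]1[n:6](-c2ccccc2)[n:1][c:4](Cl)[cH:5]1`, and what does its transition state look like?

The forecaster's first thought on seeing these structures was that the chlorine-bearing carbon C4 should be the end of the dipole that takes part most strongly.

As drawn, from left to right, this step is a 1,3-dipolar cycloaddition of a nitrile imine to an alkyne.

Partner A is `Cl[C:4]#[N+:1][N-:6]c1ccccc1`, which bears N1, C4 and N6, and partner B is `[CH:5]#[C:7]CC`, which bears C5 and C7.

Let us read the drawing together before going on. C4 carries the chlorine, N6 carries the phenyl group, and N1 stands between them. C5 is the terminal alkyne carbon, and C7 bears the ethyl group. Two bonds form, C4-C5 and N6-C7, and a ring of five atoms closes.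

Now follow the forecast one atom at a time. The chlorine on C4 was expected to withdraw electron density and to make that carbon more electrophilic. The phenyl group on N6 should delocalize the negative charge on that nitrogen and leave it the softer, less reactive end. The forecaster judged the terminal carbon C5 to have the larger orbital coefficient and to be the more open of the two alkyne carbons. The forecaster reasoned that the C4-C5 contact should be the stronger of the two. It expected C4-C5 to be clearly shorter than N6-C7 at the transition state, and it expected both distances to stay long. For the barrier, the forecaster argued that a reactive dipole with chlorine on its carbon should have a lowered frontier orbital energy and a narrower gap to the alkyne. It also thought that the distortion of the alkyne would cost energy, and that counting from the complex of the partners would add to the barrier. A strongly exothermic step with two long forming bonds should have an early transition state.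

Now we can turn to the calculation, and we begin with the two molecules on their own. Partner A has the HOMO of partner A at -6.1 eV at B3LYP-D3(BJ)/def2-SVP and the LUMO of partner A at -2.4 eV at B3LYP-D3(BJ)/def2-SVP. Partner B has the HOMO of partner B at -7.3 eV at B3LYP-D3(BJ)/def2-SVP and the LUMO of partner B at 1.0 eV at B3LYP-D3(BJ)/def2-SVP. Pairing the orbitals across the two molecules, the gap from the HOMO of partner A to the LUMO of partner B at B3LYP-D3(BJ)/def2-SVP, 7.1 eV, is larger than the gap from the HOMO of partner B to the LUMO of partner A at B3LYP-D3(BJ)/def2-SVP, 4.9 eV.

Next comes the saddle point itself. Its optimised structure has a C4-C5 distance of 2.35 Å at the transition state. The forecast of 2.20 Å for C4-C5 is 0.15 Å shorter than the calculated value and counts as a hit. The other new bond appears in the same structure as an N6-C7 distance of 2.64 Å. The forecast of 2.50 Å for N6-C7 is 0.14 Å shorter than the calculated value and counts as a hit. Once the ring has closed, the computed structure has a C4-C5 distance of 1.42 Å at the product end of the path and an N6-C7 distance of 1.38 Å.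

How much has each bond changed at the saddle point? We need a yardstick for that question. The bond orders are of Wiberg's kind, in the IAO basis and the charges are IAO charges, at B3LYP-D3(BJ)/def2-SVP. The two new bonds appear as C4-C5 with a bond order of 0.20 at the transition state and N6-C7 with a bond order of 0.12. Among the bonds the partners bring with them, the calculation has N1-N6 with a bond order of 1.43, C4-N1 with a bond order of 2.01 and C5-C7 with a bond order of 2.67. Put as progress, C4-C5 stands at 15% of its change in bond order, and N6-C7 stands at 10% of its change in bond order. On average the two forming bonds stand at 12% of their change in bond order. The same structure carries a synchronicity of 0.79 at the transition state. The blind forecast that the transition state would be early holds: the saddle point is early. Along the path C4-C5 changes before N6-C7. The path has a single stage.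

That leaves the energies, which is where your question began. Here the level is ωB97M-V/def2-TZVP//B3LYP-D3(BJ)/def2-SVP in the gas phase, energies are told in electronic energy and a barrier is measured from the complex of the two partners, save where something else is named. Across the whole step the calculation has a -111.3 kcal/mol reaction energy at ωB97M-V/def2-TZVP//B3LYP-D3(BJ)/def2-SVP in the gas phase, in electronic energy, between the minima at the two ends of the path.

Now for the climb itself. Keeping the structures of the saddle point and of the minima on both sides as B3LYP-D3(BJ)/def2-SVP gave them, the barrier in electronic energy above the complex of the two partners in the gas phase is 6.4 kcal/mol at B3LYP-D3(BJ)/def2-SVP, 7.4 kcal/mol at B3LYP-D3(BJ)/def2-TZVP, 5.9 kcal/mol at PBE0-D3(BJ)/def2-SVP, 6.7 kcal/mol at PBE0-D3(BJ)/def2-TZVP and 9.4 kcal/mol at ωB97M-V/def2-TZVP. The blind forecast of 12.0 kcal/mol for the barrier in electronic energy above the complex of the two partners at ωB97M-V/def2-TZVP//B3LYP-D3(BJ)/def2-SVP in the gas phase lies 2.6 kcal/mol over the calculated value.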